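What can be read off the drawing before any number is asked for? The reactant `CC(C)(C)[C:3]1=[CH:1][CH2:7][O:8][S@@:5](=O)[CH2:6]1` is a six-membered ring. C3 carries a tert-butyl group and is double-bonded to C1. On one side C3 is joined to the methylene C6, which is bonded to S5. On the other side C1 is joined to the methylene C7, which is bonded to O8. S5 and O8 are bonded to each other, and S5 bears a further oxygen outside the ring.

What has to happen? C6-S5 breaks and C7-O8 breaks. C6-C3 rises to a double bond, C1-C7 rises to a double bond, S5-O8 rises to a double bond, and C3-C1 drops to a single bond. The products are the diene `C=CC(=C)C(C)(C)C` and `O=S=O`.

The forecaster reasoned that the carbon-sulfur bond is soft and easily stretched, and that it would therefore be the further along of the two at the saddle point. It thought that the stiffer carbon-oxygen bond would stretch by a smaller amount. The forecaster argued that a stable gas and a conjugated diene as products should keep the cost of the opening down, and that the tert-butyl group next to C6 would push it down a little further.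

How long are the two bonds at the start? The optimised ring has C6-S5 measuring 1.89 Å at the reactant end of the path and C7-O8 measuring 1.45 Å. And at the top, where the reacting atoms form a ring of six atoms in the exo shape? There the structure shows C6-S5 at 2.28 Å and C7-O8 at 2.02 Å at the transition state. The guess that the carbon-oxygen bond would stretch by a smaller amount does not hold: C7-O8 has lengthened more than C6-S5. For the bond to sulfur, the forecast of 2.45 Å for C6-S5 is 0.17 Å longer than the calculated value. The forecast of 2.05 Å for C7-O8 is 0.03 Å longer than the calculated value and counts as a hit.

How far has each bond come? That question needs a definition: the charges are IAO charges and the bond orders are of Wiberg's kind, in the IAO basis, at B3LYP-D3(BJ)/def2-SVP. By this count C6-S5 has made 52% of its change in bond order at the transition state, and C7-O8 has made 61% of its change in bond order. On the matter of which bond has gone further, the blind forecast that C6-S5 would be further along than C7-O8 at the transition state has the numbers leaning against it: they put C7-O8 ahead, though not by enough on every measure for a firm call. Where does the saddle point lie between the two ends? The transition state is central.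

How high is the climb? The convention comes before the value: the level is ωB97M-V/def2-TZVP//B3LYP-D3(BJ)/def2-SVP in the gas phase and the energies are given in electronic energy, unless something else is named; a barrier is counted from the minimum at the reactant end of the path. The calculation finds a 24.4 kcal/mol barrier in electronic energy above the minimum at the reactant end of the path at ωB97M-V/def2-TZVP//B3LYP-D3(BJ)/def2-SVP in the gas phase. As to that height, the blind forecast of 23.0 kcal/mol for the barrier in electronic energy above the minimum at the reactant end of the path at ωB97M-V/def2-TZVP//B3LYP-D3(BJ)/def2-SVP in the gas phase lies 1.4 kcal/mol under the calculated value and counts as a hit. Where does the step end? The separated diene and its partner lie at a 5.7 kcal/mol reaction energy in electronic energy between the minima at the two ends of the path at ωB97M-V/def2-TZVP//B3LYP-D3(BJ)/def2-SVP in the gas phase.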